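What sits on the reacting atoms of `Fc1ccccc1C[S:3][O:1][CH2:7][C:2]#[CH:8]`? S3 carries a benzyl group, and the benzene ring of that group has a fluorine ortho to the methylene. The second bond of S3 goes to O1. O1 is bonded to C7, a methylene carbon with two hydrogens. C7 is bonded to C2, which bears no hydrogen, and C2 is joined by a triple bond to C8, the alkyne end, with one hydrogen. Now you can read the whole step across the arrow: `Fc1ccccc1C[S:3][O:1][CH2:7][C:2]#[CH:8]>>Fc1ccccc1C[S@@:3]([CH:8]=[C:2]=[CH2:7])=[O:1]`. As drawn, from left to right, this step is a [2,3]-sigmatropic rearrangement of a propargylic sulfenate to an allenyl sulfoxide.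

Which bonds change, then? Take the two that are made and lost. C8-S3 forms, so the sulfur gets a bond to the alkyne end of the chain. C7-O1 breaks, so the oxygen parts from the methylene carbon. What about the other three? C2-C7 rises to a double bond. O1-S3 rises to a double bond. C8-C2 goes from a triple bond to a double bond. All five changes belong to the same step, and no bond of the benzyl group is among them. At the saddle point, the reacting atoms S3, O1, C7, C2 and C8 form a ring of five atoms.

And what is new in the product, `[CH2:7]=[C:2]=[CH:8][S@@:3](=[O:1])Cc1ccccc1F`? S3 is now a sulfoxide sulfur, drawn with a defined configuration, and it bears the benzyl group, O1 and an allenyl chain, which ends in C7 as its methylene terminus.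

Electronic energies in the gas phase, barriers from the reactant at its lowest located minimum; both levels on geometries from B3LYP-D3(BJ)/def2-SVP. -1.6 kcal/mol: by so much this step's barrier moves from M06-2X/def2-TZVP, 24.4 kcal/mol, to ωB97M-V/def2-TZVP, 22.8 kcal/mol. The class's own record, 42 steps computed alike: a median move of -1.7 kcal/mol, eight of ten from -2.4 kcal/mol to -1.3 kcal/mol: this step lies inside that span. Add the class's median to a barrier at M06-2X/def2-TZVP: in eight of ten or more of these steps the sum lay within 0.7 kcal/mol of the barrier at ωB97M-V/def2-TZVP; on a next step of the class allow for as much. This step's own sum, 22.7 kcal/mol, misses its barrier at ωB97M-V/def2-TZVP by 0.1 kcal/mol: within the allowance; with nothing added the two barriers lie 1.6 kcal/mol apart; this step is itself among the 42 steps counted.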